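The hydrogen member is drawn as `[CH2:5]=[CH:2][CH:3]=[CH2:9].CC(C)[CH:4]=[O:1]>>CC(C)[C@H:4]1[CH2:5][CH:2]=[CH:3][CH2:9][O:1]1`, and the bromo member as `Br/[CH:9]=[CH:3]/[CH:2]=[CH2:5].CC(C)[CH:4]=[O:1]>>CC(C)[C@@H:4]1[CH2:5][CH:2]=[CH:3][C@@H:9](Br)[O:1]1`. Taken from left to right as drawn, the one reaction is a hetero-Diels-Alder reaction of a diene with a heterodienophile and so is the other.

The single change between the two structures is the group on C9: a hydrogen atom in the hydrogen member, a bromine atom in the bromo member. In each member the left-hand side holds two molecules. One is a diene, its chain running C5, C2, C3, C9, with double bonds at C5-C2 and C3-C9; the other is an aldehyde, whose carbon C4 carries an isopropyl group and a double bond to O1. The right-hand side of each member holds one molecule, a ring of six atoms: O1, C4, C5, C2, C3 and C9, with the isopropyl group on C4. In both members C5-C4 forms and C9-O1 forms, two new bonds. C5-C2, C3-C9 and C4-O1 each drop to a single bond, and C2-C3 rises to a double bond. The bromine atom of the bromo member sits directly on an atom whose bonds change. On the left-hand side C9 is a diene end, doubly bonded to C3; on the right-hand side C9 is a ring carbon singly bonded to C3 and bonded to O1, and the bromine atom stands on it there as well.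

Structures are not part of the comparison: reactants and products are the gas-phase ones in both media; a reaction energy is, for both members, the difference between the separate, relaxed molecules of the two sides, left-hand side subtracted from right-hand side; lower means further towards the negative; at 1.0 kcal/mol or less apart, two reaction energies are too close to call; the reaction energies compared are electronic ones, from the single level B3LYP-D3(BJ)/def2-SVP. In the gas phase the hydrogen member shows a reaction energy of -25.9 kcal/mol, the bromo member one of -33.5 kcal/mol; the difference comes to 7.6 kcal/mol, and the lower value belongs to the bromo member. Taken in a conductor-like polarizable continuum model of toluene, the reaction energy is -24.3 kcal/mol in the hydrogen member's case and -32.7 kcal/mol in the bromo member's; the bromo member's reaction energy is the lower of the two, by 8.4 kcal/mol. The difference, the bromo member's reaction energy less the hydrogen member's, is itself a reaction energy: that of a formal exchange, the bromo member's reaction run forwards and the hydrogen member's run backwards. The shifts from the gas phase to the conductor-like model of toluene are +1.6 kcal/mol (the hydrogen member) and +0.8 kcal/mol (the bromo member); the difference reads -7.6 kcal/mol in the gas phase and -8.4 kcal/mol in the conductor-like model of toluene and so changes by 0.8 kcal/mol. For this class the count runs over 479 pairs, which draw on 470 reactions: the median sizes are 1.1 kcal/mol for the shift of a reaction energy and 0.3 kcal/mol for the change of a difference; in eight pairs out of ten the change stays at 0.7 kcal/mol or less; a lower member is named in the gas phase in 337 pairs; in the conductor-like model of toluene that member stays lower in 324, gives way in none, and the call is too close in 13; this pair is part of that count. If the pair is a new one of this class, the difference in the gas phase is kept as the estimate in the conductor-like model of toluene, with 0.7 kcal/mol either way covering eight cases out of ten; in 324 of the 337 ranked pairs the lower member stays the same; the 0.3 kcal/mol of a difference compares with 1.1 kcal/mol for a reaction energy on its own: at least double; the accuracy of the continuum model is not what these counts test. This pair's own difference changes by 0.8 kcal/mol between the two settings, outside the rule's 0.7 kcal/mol; and the bromo member keeps the lower reaction energy from the gas phase to the conductor-like model of toluene.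

How often such an estimate holds was counted on some computed cases of the class; for further cases it may hold less often.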